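Of the four paths by which the diene `O=[N+]([O-])/[CH:8]=[CH:6]/[CH:1]=[CH2:4]` can add to the aldehyde `COC(=O)C[CH:3]=[O:9]`, how high is each barrier, and what do the transition states look like?

The nitro group sits on C8, one terminus of the chain C8, C6, C1, C4. The other terminus, C4, is a methylene end and carries only hydrogens. In the aldehyde, C3 is the carbonyl carbon and O9 its oxygen, and C3 also bears a methylene that leads on to the methyl ester group.

Every path joins the two diene termini to C3 and O9, and two bonds form. A six-membered ring closes in the product. The meta paths, drawn as `O=[N+]([O-])/[CH:8]=[CH:6]/[CH:1]=[CH2:4].COC(=O)C[CH:3]=[O:9]>>COC(=O)C[C@H:3]1[CH2:4][CH:1]=[CH:6][C@@H:8]([N+](=O)[O-])[O:9]1`, form C4-C3 and C8-O9. The ortho paths, drawn as `O=[N+]([O-])/[CH:8]=[CH:6]/[CH:1]=[CH2:4].COC(=O)C[CH:3]=[O:9]>>COC(=O)C[C@@H:3]1[C@H:8]([N+](=O)[O-])[CH:6]=[CH:1][CH2:4][O:9]1`, form C8-C3 and C4-O9. On all four, C1-C6 rises to a double bond. C4-C1 drops to a single bond, C6-C8 drops to a single bond, and C3-O9 drops to a single bond. Each connection comes in an endo and an exo form. The products are `COC(=O)C[C@H]1CC=C[C@@H]([N+](=O)[O-])O1` for endo meta, `COC(=O)C[C@H]1OCC=C[C@H]1[N+](=O)[O-]` for endo ortho, `COC(=O)C[C@@H]1CC=C[C@@H]([N+](=O)[O-])O1` for exo meta and `COC(=O)C[C@H]1OCC=C[C@@H]1[N+](=O)[O-]` for exo ortho.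

The forecaster reasoned that the nitro group would make the diene strongly electron-poor, with C4 as the electrophilic end and C8 as the carbon taking up negative charge. It reasoned that the ortho paths would pair the aldehyde oxygen with C4 and the electrophilic C3 with C8, and that the meta paths would set these polarities against each other. Both meta barriers should then lie well above the two ortho barriers. Within the ortho pair the forecaster expected that the endo approach would force the ester-bearing chain on C3 toward the nitro group on C8, and exo ortho should then have the lower barrier. Within the meta pair the forecaster expected that the endo approach would give the nitro group some electrostatic stabilization, and that endo meta would have the lower barrier.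

Unless something else is named, barriers are counted from the separated molecules and given in electronic energy, in the gas phase, at ωB97M-V/def2-TZVP//B3LYP-D3(BJ)/def2-SVP. The blind forecast that the barriers would rise in the order the exo ortho path, the endo ortho path, the endo meta path and the exo meta path holds as far as the calculation tells them apart: in rising order of the barrier in electronic energy above the separated molecules at ωB97M-V/def2-TZVP//B3LYP-D3(BJ)/def2-SVP in the gas phase: the exo ortho path, 20.5 kcal/mol; the endo ortho path, 22.6 kcal/mol; the exo meta path, 24.9 kcal/mol, and the endo meta path, 25.9 kcal/mol, about the same.

Next come the structures behind these barriers. Bond orders are Wiberg bond orders in the IAO basis, at B3LYP-D3(BJ)/def2-SVP. The transition state is central in all four paths.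

The optimised structures begin with C4-C3 at 1.96 Å and C8-O9 at 2.04 Å at the transition state of the endo meta path. C4-C3 has covered 53% of the way to its product bond order, and C8-O9 has covered 32% of the way to its product bond order. At the transition state of the endo meta path, C4-C3 is further along than C8-O9.

The ortho connection with the endo approach has C8-C3 at 2.09 Å and C4-O9 at 1.94 Å at the transition state of the endo ortho path. C8-C3 has covered 45% of the way to its product bond order, and C4-O9 has covered 43% of the way to its product bond order.

Back on the meta connection, the exo approach has C4-C3 at 2.01 Å and C8-O9 at 2.00 Å at the transition state of the exo meta path. C4-C3 has covered 50% of the way to its product bond order, and C8-O9 has covered 37% of the way to its product bond order.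

The fourth structure has C8-C3 at 2.14 Å and C4-O9 at 1.94 Å at the transition state of the exo ortho path. C8-C3 has covered 42% of the way to its product bond order, and C4-O9 has covered 43% of the way to its product bond order. C4-O9 and C8-C3 are about equally far along at the transition state of the exo ortho path.

Now the energies side by side. The exo ortho path is favoured over the endo ortho path, of the paths computed. In the calculation, the barrier in electronic energy above the separated molecules at ωB97M-V/def2-TZVP//B3LYP-D3(BJ)/def2-SVP in the gas phase of the exo ortho path lies 2.1 kcal/mol below that of the endo ortho path. Across the two connections, the barrier in electronic energy above the separated molecules at ωB97M-V/def2-TZVP//B3LYP-D3(BJ)/def2-SVP in the gas phase of the exo meta path lies 4.4 kcal/mol above that of the exo ortho path. The four barriers span a range of 5.4 kcal/mol between the lowest and the highest value of the barrier in electronic energy above the separated molecules at ωB97M-V/def2-TZVP//B3LYP-D3(BJ)/def2-SVP in the gas phase in the series.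

Now the products. In rising order of the reaction energy in electronic energy between the separate, relaxed molecules of the two sides at ωB97M-V/def2-TZVP//B3LYP-D3(BJ)/def2-SVP in the gas phase: the exo meta path, -33.6 kcal/mol; the endo meta path, -31.1 kcal/mol; the endo ortho path, -29.9 kcal/mol; the exo ortho path, -28.4 kcal/mol.

Does the reaction energy go along with the barrier here?

Among the four paths, in every pair that differs in both, the lower barrier in electronic energy above the separated molecules at ωB97M-V/def2-TZVP//B3LYP-D3(BJ)/def2-SVP in the gas phase goes with the higher reaction energy between the separate, relaxed molecules of the two sides.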